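Start with what sits around the reacting atoms. In `CC(C)(C)[C:9]#[N+:2][N-:7]C` the carbon C9 carries a tert-butyl group and is triply bonded to N2, which bears the formal positive charge. N7, next to N2, bears the formal negative charge and a methyl group. In the partner `Cl[C:4]#[CH:1]` the alkyne carbon C4 carries chlorine, and C1 carries only hydrogen.

The product `CC(C)(C)[c:9]1[n:2][n:7](C)[cH:1][c:4]1Cl` is a five-membered ring. Two new bonds are needed for it: C9-C4 forms and N7-C1 forms. This puts the chlorine-bearing carbon beside the carbon with the tert-butyl group, and the methyl-bearing nitrogen beside the carbon with hydrogen.

How high is the barrier for this ring closure? And from which starting point is it counted, given that two molecules have to meet? A number means something only once its conventions are fixed: what follows is electronic energy at ωB97M-V/def2-TZVP on geometries from B3LYP-D3(BJ)/def2-SVP in the gas phase wherever nothing else is named, with each barrier counted from the separated molecules.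

On that footing the calculation finds a 6.6 kcal/mol barrier in electronic energy above the separated molecules at ωB97M-V/def2-TZVP//B3LYP-D3(BJ)/def2-SVP in the gas phase.

The two partners can also settle into a complex on the way to the saddle point, and that complex is a starting point of its own. From there the same saddle point stands as a 12.2 kcal/mol barrier in electronic energy above the complex of the two partners at ωB97M-V/def2-TZVP//B3LYP-D3(BJ)/def2-SVP in the gas phase. How far apart do the two zeros lie at the level of the geometries themselves? There, counted from the complex of the two partners the barrier in electronic energy at B3LYP-D3(BJ)/def2-SVP in the gas phase is 7.6 kcal/mol higher than counted from the separated molecules. One caution: in a basis of this size each partner borrows the other's basis functions once the two are close, which lowers the complex and the transition state by a few kcal/mol against the separated molecules (basis-set superposition).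

What do other methods make of the same geometries? Side by side, keeping the structures of the saddle point and of the minima on both sides as B3LYP-D3(BJ)/def2-SVP gave them, the barrier in electronic energy above the separated molecules in the gas phase is 2.6 kcal/mol at B3LYP-D3(BJ)/def2-SVP, 5.2 kcal/mol at PBE0-D3(BJ)/def2-TZVP, 5.5 kcal/mol at ωB97X-D/def2-SVP and 6.6 kcal/mol at ωB97M-V/def2-TZVP. Taken as shifts against the geometry's own level, going from B3LYP-D3(BJ)/def2-SVP to PBE0-D3(BJ)/def2-TZVP//B3LYP-D3(BJ)/def2-SVP, in electronic energy in the gas phase, raises the barrier, counted from the separated molecules, by 2.6 kcal/mol. Likewise, going from B3LYP-D3(BJ)/def2-SVP to ωB97X-D/def2-SVP//B3LYP-D3(BJ)/def2-SVP, in electronic energy in the gas phase, raises the barrier, counted from the separated molecules, by 3.0 kcal/mol.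

What does a surrounding medium do to the number? As a start, going from the gas phase to a conductor-like polarizable continuum model of toluene at B3LYP-D3(BJ)/def2-SVP, in electronic energy, moves the barrier, counted from the separated molecules, by 0.9 kcal/mol, which counts as about the same. Next, going from the gas phase to the SMD (solvation model based on density) continuum model of toluene at B3LYP-D3(BJ)/def2-SVP, in electronic energy, moves the barrier, counted from the separated molecules, by 0.5 kcal/mol, which counts as about the same. Then, going from the gas phase to the SMD (solvation model based on density) continuum model of acetonitrile at B3LYP-D3(BJ)/def2-SVP, in electronic energy, moves the barrier, counted from the separated molecules, by 0.9 kcal/mol, which counts as about the same. Finally, going from the gas phase to a conductor-like polarizable continuum model of acetonitrile at B3LYP-D3(BJ)/def2-SVP, in electronic energy, raises the barrier, counted from the separated molecules, by 1.5 kcal/mol.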